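All four paths start from the same two molecules, the diene `C/[CH:6]=[CH:5]/[CH:3]=[CH2:9]` and the imine `C/[N:1]=[CH:2]/C1OCCO1`. In the diene, C6 carries the methyl group and C9 is the bare methylene end, with C5 and C3 between them. In the imine, N1 carries a methyl group and C2 carries the ring with two oxygens.

The two ends of the diene can meet the two ends of the imine in two ways. The meta pairing, drawn as `C/[CH:6]=[CH:5]/[CH:3]=[CH2:9].C/[N:1]=[CH:2]/C1OCCO1>>C[C@H:6]1[CH:5]=[CH:3][CH2:9][C@H:2](C2OCCO2)[N:1]1C`, joins C9 to C2 and C6 to N1: C9-C2 forms and C6-N1 forms. The ortho pairing, drawn as `C/[CH:6]=[CH:5]/[CH:3]=[CH2:9].C/[N:1]=[CH:2]/C1OCCO1>>C[C@H:6]1[CH:5]=[CH:3][CH2:9][N:1](C)[C@@H:2]1C1OCCO1`, makes C6-C2 and C9-N1 the new bonds. Each pairing then comes in an exo and an endo form, and the exo and endo products of one pairing are diastereomers as drawn. That gives the four names: exo meta, endo meta, exo ortho and endo ortho. Each product contains a six-membered ring holding N1. At every transition state the reacting atoms form a ring of six atoms.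

Charges are IAO charges and bond orders are Wiberg bond orders in the IAO basis, at B3LYP-D3(BJ)/def2-SVP. In every path, C3-C5 rises to a double bond, C9-C3 drops to a single bond, C5-C6 drops to a single bond and C2-N1 drops to a single bond.

Three questions are open. Which pairing, and which of exo and endo, comes with the smallest barrier? How far have the new bonds come at each transition state? Does the charge on N1 go with the barrier?

Take the meta pairing to begin with. Its exo form shows C9-C2 at 2.22 Å and C6-N1 at 2.09 Å at the transition state of the exo meta path, and at the transition state of the exo meta path, C6-N1 and C9-C2 are about equally far along. Along this path, the transition state of the exo meta path is early. The endo form of the same pairing shows C9-C2 at 2.09 Å and C6-N1 at 2.18 Å at the transition state of the endo meta path, and the transition state of the endo meta path is early.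

The ortho pairing comes next. Its exo form shows C6-C2 at 2.28 Å and C9-N1 at 2.02 Å at the transition state of the exo ortho path, and the transition state of the exo ortho path is early. The endo form shows C6-C2 at 2.15 Å and C9-N1 at 2.11 Å at the transition state of the endo ortho path, and at the transition state of the endo ortho path, C6-C2 and C9-N1 are about equally far along. For this last structure, the transition state of the endo ortho path is central.

How high do these four saddle points stand? For the energies, the level is ωB97M-V/def2-TZVP//B3LYP-D3(BJ)/def2-SVP in the gas phase, the energies are given in electronic energy and a barrier is counted from the separated molecules, unless something else is named. Across the four paths, in rising order of the barrier in electronic energy above the separated molecules at ωB97M-V/def2-TZVP//B3LYP-D3(BJ)/def2-SVP in the gas phase: the exo meta path, 19.7 kcal/mol; the exo ortho path, 22.3 kcal/mol; the endo meta path, 24.0 kcal/mol; the endo ortho path, 26.4 kcal/mol. The series spans a range of 6.7 kcal/mol between the lowest and the highest value of the barrier in electronic energy above the separated molecules at ωB97M-V/def2-TZVP//B3LYP-D3(BJ)/def2-SVP in the gas phase in the series.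

Now the two exo paths, which differ in the pairing of ends. Here the barrier in electronic energy above the separated molecules at ωB97M-V/def2-TZVP//B3LYP-D3(BJ)/def2-SVP in the gas phase of the exo ortho path lies 2.6 kcal/mol above that of the exo meta path. On this pair the calculation is plain: the exo meta path is favoured over the exo ortho path, of the paths computed. Within the meta pairing, where exo and endo are the contrast, the barrier in electronic energy above the separated molecules at ωB97M-V/def2-TZVP//B3LYP-D3(BJ)/def2-SVP in the gas phase of the exo meta path lies 4.3 kcal/mol below that of the endo meta path. Where pairing and form both differ, the barrier in electronic energy above the separated molecules at ωB97M-V/def2-TZVP//B3LYP-D3(BJ)/def2-SVP in the gas phase of the exo meta path lies 6.7 kcal/mol below that of the endo ortho path.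

What of the charges at these structures? N1 takes up a new bond on every path. Across the series, in rising order of the charge on N1 at the transition state: the endo meta path, -0.32 e; the endo ortho path, -0.29 e, and the exo meta path, -0.28 e, about the same; the exo ortho path, -0.25 e.

Does the charge on N1 at the transition state go along with the barrier?

Among the four paths, in three of the five pairs that differ in both, the lower barrier in electronic energy above the separated molecules at ωB97M-V/def2-TZVP//B3LYP-D3(BJ)/def2-SVP in the gas phase goes with the less negative charge on N1 at the transition state, in the other two with the more negative: the two do not go one way together; in one further pair the barrier differs though that charge does not.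

The three carbon atoms that take up new bonds come next. The exo meta structure carries C9 with a charge of -0.31 e at the transition state of the exo meta path, C6 with a charge of -0.02 e and C2 with a charge of -0.03 e. The exo ortho structure carries C6 with a charge of -0.14 e at the transition state of the exo ortho path, C9 with a charge of -0.18 e and C2 with a charge of -0.04 e.

The products remain. The calculation has a reaction energy on the exo meta path of -34.2 kcal/mol in electronic energy between the separate, relaxed molecules of the two sides at ωB97M-V/def2-TZVP//B3LYP-D3(BJ)/def2-SVP in the gas phase. Alongside it stands a reaction energy on the exo ortho path of -34.3 kcal/mol in electronic energy between the separate, relaxed molecules of the two sides at ωB97M-V/def2-TZVP//B3LYP-D3(BJ)/def2-SVP in the gas phase. The endo forms come to a reaction energy on the endo meta path of -33.5 kcal/mol in electronic energy between the separate, relaxed molecules of the two sides at ωB97M-V/def2-TZVP//B3LYP-D3(BJ)/def2-SVP in the gas phase and, in a sentence of its own, the second one follows. Its value is a reaction energy on the endo ortho path of -32.9 kcal/mol in electronic energy between the separate, relaxed molecules of the two sides at ωB97M-V/def2-TZVP//B3LYP-D3(BJ)/def2-SVP in the gas phase.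

The optimised geometries also carry barriers of their own, for the reader to set beside those above. One is a barrier of 12.0 kcal/mol in electronic energy above the separated molecules at B3LYP-D3(BJ)/def2-SVP in the gas phase on the exo meta path. Another is a barrier of 14.3 kcal/mol in electronic energy above the separated molecules at B3LYP-D3(BJ)/def2-SVP in the gas phase on the exo ortho path. The third is a barrier of 16.7 kcal/mol in electronic energy above the separated molecules at B3LYP-D3(BJ)/def2-SVP in the gas phase on the endo meta path. The fourth is a barrier of 18.9 kcal/mol in electronic energy above the separated molecules at B3LYP-D3(BJ)/def2-SVP in the gas phase on the endo ortho path.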